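Question: which bonds change in the step `N#C[C:4]#[N+:5][O-:8].CO[C:7]1=[CH:1]CCC1=O>>CO[C@:7]12C(=O)CC[C@H:1]1[O:8][N:5]=[C:4]2C#N`, and how high is its barrier?

The ring in which the bonds change holds five reacting atoms at the saddle point: C4, N5, O8, C1 and C7. Three of them come from the nitrile oxide `N#C[C:4]#[N+:5][O-:8]`. In this open chain, C4 carries the cyano group and is triply bonded to N5; N5 bears a formal positive charge and is singly bonded to O8, which bears a formal negative charge. The other two atoms come from the enone `CO[C:7]1=[CH:1]CCC1=O`, a five-membered ring. C7 and C1 are the two ends of its ring double bond. C7 carries the methoxy group and is bonded to the ketone carbon; C1 carries one hydrogen and is bonded to a ring methylene.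

The reaction as drawn joins C4 to C7 and O8 to C1. Counting the bonds at each atom gives the changes. C4 starts with three bonds to N5 and one to the cyano carbon; the new bond to C7 takes the place of one of the three, so C4-N5 drops to a double bond. C7 starts with a double bond to C1; the new bond to C4 takes the place of one of these two, so C7-C1 drops to a single bond. O8 starts with a formal negative charge; O8-C1 forms, and O8 ends with no formal charge. N5 also ends with no formal charge.

The product `CO[C@:7]12C(=O)CC[C@H:1]1[O:8][N:5]=[C:4]2C#N` holds a new five-membered ring of C4, N5, O8, C1 and C7, fused to the carbocycle through C7 and C1. C7 now bears the methoxy group, the ketone carbon, C1 and C4. The cyano group and the ketone stand outside the new ring.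

No structure was relaxed in a solvent: each number there rests on single points at the gas-phase geometries and is set against the gas phase; energies are electronic, at B3LYP-D3(BJ)/def2-SVP, the barrier counted from the complex of the two partners; 0.5 kcal/mol or less counts as about the same. The calculation gives this cycloaddition a barrier of 18.9 kcal/mol in the gas phase. For acetonitrile, the conductor-like model lowers the barrier by 1.1 kcal/mol; SMD lowers it by 0.9 kcal/mol. For toluene, the conductor-like model lowers the barrier by 0.6 kcal/mol; SMD raises it by 0.5 kcal/mol: the second counts as about the same as in the gas phase. In the conductor-like model the barrier comes out about the same in acetonitrile and in toluene: 0.5 kcal/mol apart. The charges are IAO charges. The labelled atoms are C4, N5 and O8 of the nitrile oxide and C7 and C1 of the ring double bond; at them C4-C7 and O8-C1 form, C4-N5 drops to a double bond and C7-C1 drops to a single bond. Signs aside, the labelled atoms bear 0.16 e less charge at the transition state than at the reactant end of the path. Take 100 steps computed alike whose labelled atoms bear over 0.10 e less charge, signs aside, at the transition state: acetonitrile in the conductor-like model lowers the barrier in 31 of them, leaves it about the same in 36 and raises it in 33; this step is among the 31 with the lower barrier; in SMD acetonitrile lowers this step's barrier.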